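Take this step, `Fc1cccc([NH2+:2][BH3-:6])c1.C[C:7](C(F)(F)F)=[O:9]>>Fc1cccc([NH:2][BH2:6])c1.C[C@H:7](C(F)(F)F)[OH:9]`: which bonds change, and how high is its barrier?

Good question, and we can take it slowly, starting from the drawing. Look at N2 in the left-hand molecule, `[BH3-:6][NH2+:2]c1cccc(F)c1`. It carries a benzene ring, and that ring has a fluorine on the carbon meta to the one bonded to N2. N2 also carries B6 and two hydrogens, one of them named H2. That gives N2 four neighbours and a formal plus charge. B6 has N2 and three hydrogens, one of them named H6, and it bears a formal minus charge.

Now the partner, `C[C:7](=[O:9])C(F)(F)F`. C7 is the carbonyl carbon of this ketone. It bears a methyl group and a trifluoromethyl group, and its double bond goes to O9, which has no other neighbour. So the left side offers a hydrogen on N2, a hydrogen on the adjacent B6, and a carbon-oxygen double bond.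

Turn to the right-hand side. O9 now holds the former H2 and C7 now holds the former H6, so H2-O9 forms and H6-C7 forms, while H2-N2 breaks and B6-H6 breaks. C7-O9 drops to a single bond. The product `C[C@@H:7]([OH:9])C(F)(F)F` is an alcohol, drawn with a defined configuration at C7, whose four neighbours are the methyl carbon, the trifluoromethyl carbon, O9 and H6. In the other product, `[BH2:6][NH:2]c1cccc(F)c1`, B6 stays joined to N2. N2 carries the ring, B6 and one hydrogen, B6 carries two hydrogens, and the formal charges on both atoms are gone. Two bonds form and two break in the same step.

That leaves your second question, the height of the saddle point between these two ends.

Energies are electronic, at B3LYP-D3(BJ)/def2-SVP; the barrier is counted from the complex of the two partners; each number in a solvent rests on single points at the gas-phase geometries and is set against the gas phase; 0.5 kcal/mol or less counts as about the same. For this step the calculation finds a barrier of 6.6 kcal/mol in the gas phase. Acetonitrile raises the barrier by 1.9 kcal/mol in the conductor-like model and raises it by 3.0 kcal/mol in SMD. Toluene raises the barrier by 1.1 kcal/mol in the conductor-like model and raises it by 1.3 kcal/mol in SMD. In the conductor-like model the barrier comes out 0.8 kcal/mol higher in acetonitrile than in toluene. The charges are IAO charges. The named atoms are H2 on N2, H6 on B6, and the carbonyl pair C7 and O9: H2-N2 and B6-H6 break, H2-O9 and H6-C7 form, and C7-O9 drops to a single bond. Signs aside, the named atoms bear 0.12 e less charge at the transition state than at the reactant end of the path. In every 100 steps computed alike whose named atoms bear over 0.10 e less charge, signs aside, at the transition state, acetonitrile in the conductor-like model lowers the barrier in 31, raises it in 34 and leaves it about the same in 35: this step belongs to the 34 with the higher barrier; in SMD acetonitrile raises this step's barrier.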